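Notes to self on the ring ester, so that I can rebuild this step later from the drawing alone. The reaction as drawn: `CN(C)C(=O)[C:9]1=[CH:7][C@@H:3](C)[O:2][C:4](=O)[CH2:5]1>>CN(C)C(=O)[C:9](/[CH:7]=[CH:3]/C)=[CH2:5].O=[C:4]=[O:2]`.

Left side. The reactant is a six-membered ring ester. Going round it: C9, C7, C3, O2, C4, C5. C9 carries the dimethylamide group and has a double bond to C7, which holds one hydrogen. C3 carries a methyl group and a hydrogen, and it is the one stereocentre of the drawing. O2 is the ring oxygen, joined to C3 on one side and to C4 on the other. C4 is the carbonyl carbon of the ester group. C5 is a methylene group between C4 and C9, so the dimethylamide group stands right next to it.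

Right side. The ring is gone, and there are two molecules: an open-chain diene and carbon dioxide. Carbon dioxide takes C4, O2 and the carbonyl oxygen. The diene keeps the chain C5, C9, C7, C3, with a methylene end at C5, the dimethylamide group still on C9 and the methyl group still on C3.

Now the bookkeeping. Two bonds must break, C5-C4 and C3-O2. These are the two single bonds that tie the C4 and O2 unit to the rest of the ring. C5-C9 rises to a double bond, and C7-C3 rises to a double bond. C9-C7 drops to a single bond. O2-C4 rises to a double bond. C3 ends as a plain alkene carbon, so the stereocentre is gone.

How high is the saddle point between these two sides?

No structure was relaxed in a solvent: each number there rests on single points at the gas-phase geometries and is set against the gas phase; energies are electronic, at B3LYP-D3(BJ)/def2-SVP, the barrier counted from the minimum at the reactant end of the path; 0.5 kcal/mol or less counts as about the same. The calculation finds a barrier of 33.1 kcal/mol in the gas phase. For acetonitrile, the conductor-like model lowers the barrier by 2.2 kcal/mol; SMD lowers it by 1.6 kcal/mol. For toluene, the conductor-like model lowers the barrier by 1.1 kcal/mol; SMD lowers it by 0.6 kcal/mol. Acetonitrile leaves the barrier 1.1 kcal/mol below where toluene leaves it, both in the conductor-like model. Charges are IAO charges. The labelled atoms are the ring atoms C9, C7, C3, O2, C4 and C5 of the drawing, and the bonds that change at them are C5-C4 and C3-O2, which break, C5-C9, C7-C3 and O2-C4, which rise to double bonds, and C9-C7, which drops to a single bond. At the transition state the labelled atoms bear 0.19 e more charge, signs aside, than at the reactant end of the path. Of every 100 steps computed alike whose labelled atoms bear over 0.10 e more charge, signs aside, at the transition state, acetonitrile in the conductor-like model lowers the barrier in 64, leaves it about the same in 20 and raises it in 16: this step is one of the 64 with the lower barrier; in SMD acetonitrile lowers this step's barrier.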